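The frontier orbitals open the question of which molecule gives electrons to which, and the two molecules need names for that: partner A is `[O-:2][N+:1]#[C:9]c1cccs1`, which bears N1, O2 and C9, and partner B is `C[C:6]#[C:7]COC`, which bears C6 and C7. The calculation places the HOMO of partner A at -6.3 eV at B3LYP-D3(BJ)/def2-SVP and the LUMO of partner A at -1.7 eV at B3LYP-D3(BJ)/def2-SVP. Partner B has the HOMO of partner B at -7.0 eV at B3LYP-D3(BJ)/def2-SVP and the LUMO of partner B at 0.8 eV at B3LYP-D3(BJ)/def2-SVP. Which pairing of filled and empty orbital lies closer? The gap from the HOMO of partner A to the LUMO of partner B at B3LYP-D3(BJ)/def2-SVP, 7.1 eV, is larger than the gap from the HOMO of partner B to the LUMO of partner A at B3LYP-D3(BJ)/def2-SVP, 5.3 eV.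

Now the structures, as drawn: `c1csc([C:9]#[N+:1][O-:2])c1.COC[C:7]#[C:6]C>>COC[c:7]1[c:9](-c2cccs2)[n:1][o:2][c:6]1C`. As drawn, from left to right, this step is a 1,3-dipolar cycloaddition of a nitrile oxide to an alkyne.

Which bonds have to form? There are two: C9-C7 joins the carbon of the nitrile oxide to one end of the alkyne, and O2-C6 joins the oxygen to the other end. The thiophene ring is bonded to C9, the methoxymethyl group to C7 and the methyl group to C6. The product holds a five-membered ring of C9, N1, O2, C6 and C7. C9-N1 is drawn as a triple bond in partner A, and C7-C6 as a triple bond in partner B.

How far has each new bond come at the transition state? The charges are IAO charges and the bond orders are of Wiberg's kind, in the IAO basis, at B3LYP-D3(BJ)/def2-SVP. The reacting atoms form a ring of five atoms there, with 2.25 Å for C9-C7 and 2.32 Å for O2-C6 at the transition state. C9-C7 has covered 20% of the way to its product bond order, and O2-C6 has covered 16% of the way to its product bond order.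

Where between reactant and product does this point lie? On average the two forming bonds stand at 18% of their change in bond order, and this is an early transition state. The three bonds already present show a bond order of 1.42 for N1-O2 at the transition state, a bond order of 2.05 for C9-N1 and a bond order of 2.52 for C7-C6. How many stages does the path have? Along the path the bonds change in one stage.

Which way has charge moved between the partners? Partner B has given up 0.03 e of charge at the transition state, and partner A has taken up 0.03 e of charge at the transition state.

What does it cost to bend each partner into its shape at the transition state? Energies are given in free energy (low modes after Grimme, 1 atm) at ωB97M-V/def2-TZVP//B3LYP-D3(BJ)/def2-SVP in the gas phase and a barrier is counted from the separated molecules, unless something else is named. The electronic distortion energy of partner A at B3LYP-D3(BJ)/def2-SVP in the gas phase, 17.6 kcal/mol, is larger than that of partner B, 7.0 kcal/mol. Contact between the bent partners brings an electronic interaction energy of -14.8 kcal/mol between the two distorted partners at the transition state at B3LYP-D3(BJ)/def2-SVP in the gas phase.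

How high is the barrier? The step has a barrier that comes to 28.2 kcal/mol in free energy (low modes after Grimme, 1 atm) above the separated molecules at ωB97M-V/def2-TZVP//B3LYP-D3(BJ)/def2-SVP in the gas phase.

Where does the step end? Its two sides are separated by a reaction energy of -67.5 kcal/mol in free energy (low modes after Grimme, 1 atm) between the separate, relaxed molecules of the two sides at ωB97M-V/def2-TZVP//B3LYP-D3(BJ)/def2-SVP in the gas phase.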